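`C[S@:9]([CH2:6][CH:1]=[CH2:3])=[N:4]S(=O)(=O)c1ccccc1Cl`

The question is how high the barrier of this step is, and what that number means once the kind of energy and the zero of the count are chosen.

The sulfur S9 bears a methyl group, the allyl group through its methylene carbon C6, and the nitrogen N4 through a double bond. N4 bears a sulfonyl group with an ortho-chlorophenyl ring. C6 is joined to C1, and C1 is double-bonded to the terminal carbon C3. The step as drawn is `C[S@:9]([CH2:6][CH:1]=[CH2:3])=[N:4]S(=O)(=O)c1ccccc1Cl>>C[S:9][N:4](S(=O)(=O)c1ccccc1Cl)[CH2:3][CH:1]=[CH2:6]`. As drawn, from left to right, this step is a [2,3] rearrangement of an allyl sulfilimine to an N-allyl sulfenamide. In the same step C3-N4 forms, C6-S9 breaks, C1-C6 rises to a double bond, and C3-C1 and N4-S9 each drop to a single bond.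

The forecaster pictured the reactant with positive charge on sulfur and negative charge on nitrogen. It reasoned that this charge separation should be the driving force. One would also expect a weak polarized sulfur-carbon bond to give way to a stronger carbon-nitrogen bond, and the step should be clearly downhill. The forecaster thought that the sulfonyl group should weaken the nitrogen as a nucleophile and raise the barrier somewhat. The forecaster reasoned that a cyclic and allowed step relieving charge should keep the barrier down.

The setting, unless another is named: electronic energy, ωB97M-V/def2-TZVP//B3LYP-D3(BJ)/def2-SVP, the gas phase, with a barrier measured from the reactant at its lowest located minimum. The calculation gives a 21.8 kcal/mol barrier above the reactant at its lowest located minimum, in electronic energy at ωB97M-V/def2-TZVP//B3LYP-D3(BJ)/def2-SVP in the gas phase. The blind forecast of 21.0 kcal/mol for the barrier in electronic energy above the reactant at its lowest located minimum at ωB97M-V/def2-TZVP//B3LYP-D3(BJ)/def2-SVP in the gas phase turned out 0.8 kcal/mol too low, which counts as a hit.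

Now the kind of energy. The first correction brings a 21.1 kcal/mol barrier above the reactant at its lowest located minimum, in electronic energy with zero-point energy at ωB97M-V/def2-TZVP//B3LYP-D3(BJ)/def2-SVP in the gas phase. Then comes a 20.7 kcal/mol barrier above the reactant at its lowest located minimum, in enthalpy at ωB97M-V/def2-TZVP//B3LYP-D3(BJ)/def2-SVP in the gas phase. Free energy enters with a 22.1 kcal/mol barrier above the reactant at its lowest located minimum, in free energy (harmonic, 1 atm) at ωB97M-V/def2-TZVP//B3LYP-D3(BJ)/def2-SVP in the gas phase. Another treatment of the vibrations gives a 21.7 kcal/mol barrier above the reactant at its lowest located minimum, in free energy (low modes after Grimme, 1 atm) at ωB97M-V/def2-TZVP//B3LYP-D3(BJ)/def2-SVP in the gas phase. The standard state of a free energy is the reference pressure or concentration at which each species is taken to be present. Changing that state gives a 22.1 kcal/mol barrier above the reactant at its lowest located minimum, in free energy (harmonic, 1 M) at ωB97M-V/def2-TZVP//B3LYP-D3(BJ)/def2-SVP in the gas phase and a 21.7 kcal/mol barrier above the reactant at its lowest located minimum, in free energy (low modes after Grimme, 1 M) at ωB97M-V/def2-TZVP//B3LYP-D3(BJ)/def2-SVP in the gas phase.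

Next, the starting point of the count. The path itself begins in a minimum of its own. That zero gives an 18.9 kcal/mol barrier above the minimum at the reactant end of the path, in electronic energy at ωB97M-V/def2-TZVP//B3LYP-D3(BJ)/def2-SVP in the gas phase.

Last, where the step leads. The step ends with a reaction energy of -19.1 kcal/mol between the reactant and the product, each at its lowest located minimum, in electronic energy at ωB97M-V/def2-TZVP//B3LYP-D3(BJ)/def2-SVP in the gas phase. The blind forecast of -22.0 kcal/mol for the reaction energy in electronic energy between the reactant and the product, each at its lowest located minimum at ωB97M-V/def2-TZVP//B3LYP-D3(BJ)/def2-SVP in the gas phase turned out 2.9 kcal/mol too low. The path has a reaction energy of -22.0 kcal/mol between the minima at the two ends of the path, in electronic energy at ωB97M-V/def2-TZVP//B3LYP-D3(BJ)/def2-SVP in the gas phase. The calculation also yields a reaction energy of -29.6 kcal/mol between the minima at the two ends of the path, in electronic energy at B3LYP-D3(BJ)/def2-SVP in the gas phase.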